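`CC(=O)OC[C:5]#[C:2][CH2:9][S:6][CH:1]=[CH2:7]`

Start with what is on the page. The sulfur S6 carries a vinyl group, C1 double-bonded to the terminal C7, and on its other side the methylene carbon C9. C9 sits on the alkyne carbon C2, and the other alkyne carbon, C5, bears the acetate ester arm through a methylene group. The reaction as drawn is `CC(=O)OC[C:5]#[C:2][CH2:9][S:6][CH:1]=[CH2:7]>>CC(=O)OC[C:5]([CH2:7][CH:1]=[S:6])=[C:2]=[CH2:9]`.

The step drawn here, read from left to right, is a propargyl Claisen-type [3,3]-sigmatropic rearrangement to an allene.

Counting C7, C1, S6, C9, C2 and C5 gives a chain of six atoms. C7-C5 forms and S6-C9 breaks. C1-S6 rises to a double bond and C7-C1 drops to a single bond. C2-C5 drops from a triple to a double bond, and C9-C2 rises to a double bond.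

From these structures the forecaster expected one concerted pericyclic event through a six-membered cyclic transition state, with no intermediate. It reasoned that the long and weak carbon-sulfur bond would make the breaking side cheap. The forecaster thought the thioaldehyde would be a poor sink next to a carbonyl, so that the driving force should stay small. The forecaster judged the barrier from these two opposing pulls. The forecaster argued that S6-C9 would begin to lengthen before C7-C5 was substantially made, because sulfur should readily accept the developing negative charge. The thioaldehyde was not expected to be strongly stabilized relative to the reactant, so the transition state should not be very early and should sit centrally.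

Now to the calculation. Here the level is B3LYP-D3(BJ)/def2-SVP in the gas phase, energies are told in electronic energy and a barrier is measured from the minimum at the reactant end of the path, save where something else is named. Bond orders are Wiberg bond orders in the IAO basis and charges are IAO charges.

The bonds to watch are C7-C5 and S6-C9. 4% of the way along the stretch of the path in which the bonds change, the electronic energy at B3LYP-D3(BJ)/def2-SVP in the gas phase lies 7.8 kcal/mol above the minimum at the reactant end of the path; C7-C5 measures 2.68 Å (bond order 0.04), S6-C9 measures 1.94 Å (0.87).

How many stages does the path have? The blind forecast that the path would run in one stage holds: the path runs in one stage.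

Where does the transition state lie? 46% of the stretch of the path in which the bonds change lies before the transition state. The blind forecast that the transition state would be central holds: early or late is judged here by the bond orders: on average the two forming and breaking bonds have come 45% of their way at the transition state (early under 40%, late over 60%), which makes it central; the place on the way, in per cent of the stretch, is a second measure.

And do S6-C9 and C7-C5 change together or one after the other? S6-C9 is half changed at 47% of the stretch of the path in which the bonds change, and C7-C5 is half changed at 51% of that stretch. The blind forecast that S6-C9 would change before C7-C5 along the path stays open: the calculation does not settle it.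

How high is the climb? The calculation gives a barrier that comes to 26.4 kcal/mol above the minimum at the reactant end of the path, in electronic energy at ωB97M-V/def2-TZVP//B3LYP-D3(BJ)/def2-SVP in the gas phase. The path's own energies show a barrier that comes to 19.7 kcal/mol above the minimum at the reactant end of the path, in electronic energy at B3LYP-D3(BJ)/def2-SVP in the gas phase. The blind forecast of 32.0 kcal/mol for the barrier in electronic energy above the minimum at the reactant end of the path at B3LYP-D3(BJ)/def2-SVP in the gas phase proved 12.3 kcal/mol too high.

Once more, the bonds to read are C7-C5 and S6-C9. 96% of the way along the stretch of the path in which the bonds change, the electronic energy at B3LYP-D3(BJ)/def2-SVP in the gas phase lies 0.6 kcal/mol above the minimum at the reactant end of the path; C7-C5 measures 1.57 Å (bond order 0.91), S6-C9 measures 2.79 Å (0.06). The point at 96% of that stretch is not the path's end: its energy stands 9.7 kcal/mol above the minimum at the product end of the path. The step comes with a -9.1 kcal/mol reaction energy between the minima at the two ends of the path, in electronic energy at B3LYP-D3(BJ)/def2-SVP in the gas phase.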